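The bonds to be made in `COC(=O)C[N+:9](=[CH2:8])[O-:6].C[C:1]#[C:7]Br>>COC(=O)C[N:9]1[CH2:8][C:1](C)=[C:7](Br)[O:6]1` are C8-C1 and O6-C7. No pair of atoms comes apart as drawn. C8-N9 drops to a single bond, and C1-C7 drops to a double bond. What does each molecule bring to these changes?

One molecule, `[CH2:8]=[N+:9]([O-:6])CC(=O)OC`, is a nitrone. N9 carries a formal positive charge, O6 carries a formal negative charge, and C8 is the methylene end of the double bond to N9. The third substituent on N9 is a methylene group leading to the methyl ester, and this side chain takes no part in the bond changes. The other molecule, `C[C:1]#[C:7]Br`, is a bromoalkyne. C1 carries the methyl group, C7 carries the bromine, and a triple bond joins the two carbons.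

Which end meets which? The drawn product settles that. C8 is bonded to C1, the carbon with the methyl group, and O6 is bonded to C7, the carbon with the bromine. Read around from O6, the product `COC(=O)C[N:9]1[CH2:8][C:1](C)=[C:7](Br)[O:6]1` runs O6, N9, C8, C1, C7 and back to O6, with a double bond between C1 and C7 and no formal charge left on N9 or O6. The bromine, the methyl group and the ester side chain all remain on the atoms that held them in the starting molecules.

What lies between these structures? At the saddle point the reacting atoms C8, N9, O6, C7 and C1 form a ring of five atoms. How high is that saddle point?

No structure was relaxed in a solvent: each number there rests on single points at the gas-phase geometries and is set against the gas phase; energies are electronic, at B3LYP-D3(BJ)/def2-SVP, the barrier counted from the complex of the two partners; 0.5 kcal/mol or less counts as about the same. The calculation gives this step a barrier of 13.8 kcal/mol in the gas phase.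

For acetonitrile, the conductor-like model raises the barrier by 0.8 kcal/mol; SMD leaves it unchanged to the tenth of a kcal/mol: the second counts as about the same as in the gas phase. For toluene, the conductor-like model raises the barrier by 0.4 kcal/mol; SMD leaves it unchanged to the tenth of a kcal/mol: both count as about the same as in the gas phase. Acetonitrile and toluene leave the barrier about where the other does, 0.4 kcal/mol apart, both in the conductor-like model.

The charges are IAO charges. The labelled atoms are C8, N9 and O6 of the nitrone and C1 and C7 of the alkyne: C8-C1 and O6-C7 form, C8-N9 drops to a single bond, and C1-C7 drops to a double bond. Signs aside, the labelled atoms bear 0.24 e less charge at the transition state than at the reactant end of the path. In every 100 steps computed alike whose labelled atoms bear over 0.10 e less charge, signs aside, at the transition state, acetonitrile in the conductor-like model lowers the barrier in 31, raises it in 33 and leaves it about the same in 36: this step belongs to the 33 with the higher barrier; in SMD acetonitrile leaves this step's barrier about the same.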